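`CC(C)OC[C:7]#[CH:5].C[S:2][OH:1]`

The bonds at stake are C7-H1, C5-S2 and O1-H1, and you read them off this drawing: `CC(C)OC[C:7]#[CH:5].C[S:2][OH:1]>>CC(C)OC/[CH:7]=[CH:5]/[S@@:2](C)=[O:1]`. The step drawn here, read from left to right, is a syn addition of a sulfenic acid to an alkyne over five centres, giving the vinyl sulfoxide. What do you start from? The alkyne `[CH:5]#[C:7]COC(C)C` is terminal: C5 bears one hydrogen, and C7 bears a methylene group whose oxygen carries an isopropyl group. The sulfenic acid `C[S:2][OH:1]` has a methyl group and O1 on S2, and O1 bears H1. Which alkyne carbon takes the sulfur? It is C5, the terminal one, where C5-S2 forms, while H1 passes from O1 to C7: O1-H1 breaks and C7-H1 forms. C7-C5 drops from a triple to a double bond, and S2-O1 rises from a single to a double bond. What is new in the product `CC(C)OC/[CH:7]=[CH:5]/[S@@:2](C)=[O:1]`? C5 now bears S2, C7 bears the former H1, and S2, the sulfur of a sulfoxide, bears C5, O1 and its methyl group, with S2 and the methylene group trans across C7-C5. Barriers from the separated molecules, in electronic energy, in the gas phase, on geometries optimised at B3LYP-D3(BJ)/def2-SVP. This step's barrier is 14.1 kcal/mol at M06-2X/def2-TZVP and 13.6 kcal/mol at ωB97M-V/def2-TZVP: it moves by -0.5 kcal/mol. The moves of 338 steps computed alike in its class have the median -0.6 kcal/mol; eight of ten moves range from -1.1 kcal/mol to -0.3 kcal/mol: this step lies inside that span. Take what M06-2X/def2-TZVP gives for the barrier of a next step computed alike, add the class's median, and the result estimates the ωB97M-V/def2-TZVP barrier within an allowance of 0.5 kcal/mol: in the class itself that held for eight of ten or more of the steps. With nothing added this step's barriers at M06-2X/def2-TZVP and at ωB97M-V/def2-TZVP lie 0.5 kcal/mol apart; the sum comes to 13.5 kcal/mol with the median, 0.1 kcal/mol away: within the allowance. This step is one of the 338 steps counted.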